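Question: for the addition of `C[CH2:7][NH:9]N` to `N/[CH:3]=[CH:4]\O` giving `C[CH2:7][CH:3](N)[CH:4](O)[NH:9]N`, what would one forecast from the structures alone, and what does the calculation give?

The forecaster thought at once of a single bond of one molecule being inserted into the double bond of the other through a ring of four atoms. It reasoned that such a four-centre arrangement should be strongly disfavoured. The forecaster argued that the lone pair on N9 could do little to help, since this nitrogen would have to release one carbon and take hold of another. It thought that C7, a plain primary alkyl carbon, would have no means of carrying either kind of charge. The forecaster judged that the hydroxyl and amino groups should polarise the double bond in the sense that the product requires, and it reasoned that this help would not rescue the four-centre shape. A very high barrier was therefore expected. The forecaster assumed that the exchange of one single bond and one pi bond for two new single bonds should leave the energy balance close to even or mildly on the product's side, so it expected a central transition state. Both new bonds were expected to be stretched but engaged, and the forecaster pictured the carbon-carbon contact as the longer of the two.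

Now the structures themselves. Between the reactants and the product, C7-C3 forms, N9-C4 forms and C7-N9 breaks, while C4-C3 drops to a single bond. The four atoms C7, N9, C4 and C3 make up the ring at the saddle point.

For that ring the calculation gives lengths of 2.51 Å for C7-C3 and 1.53 Å for N9-C4 and 2.04 Å for C7-N9 at the transition state. On what the next quantities mean: bond orders are Wiberg bond orders in the IAO basis and charges are IAO charges, at B3LYP-D3(BJ)/def2-SVP on the data set's geometries. On how far each bond has changed: N9-C4 has made 86% of its change in bond order at the transition state, and C7-N9 has made 57% of its change in bond order. For the carbon-carbon contact, C7-C3 has made 40% of its change in bond order. Over the whole ring, on average the three forming and breaking bonds stand at 61% of their change in bond order. The former double bond shows a bond order of 1.06 for C4-C3. The charges at its two carbons come out as a charge of 0.17 e on C4 and a charge of -0.32 e on C3.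

The question of height comes next, and a convention is needed: unless something else is named, an energy here is an electronic energy at B3LYP-D3/TZVP in the gas phase, and a barrier is counted from the separate reactants, each as the data set optimised it on its own. The energies are the RGD1 data set's own, at B3LYP-D3/TZVP; the set assigned the saddle point to this reaction with a trained classifier and reports no path followed from it at a DFT level; bond orders and charges are ours, at B3LYP-D3(BJ)/def2-SVP on the data set's geometries. The calculation gives a barrier in electronic energy at B3LYP-D3/TZVP in the gas phase (above the separate reactants, each as the data set optimised it on its own) that comes to 69.0 kcal/mol. Between the two sides it gives a -25.3 kcal/mol reaction energy in electronic energy at B3LYP-D3/TZVP in the gas phase (between the molecules of the two sides, each as the data set optimised it on its own). At this level, the calculation puts the reaction further downhill than the nearly even or mildly favourable balance that was forecast. For the way back it gives a 94.2 kcal/mol reverse barrier in electronic energy at B3LYP-D3/TZVP in the gas phase (above the product as the data set optimised it on its own).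

The verdicts, item by item. On the barrier: the blind forecast of 55.0 kcal/mol for the barrier in electronic energy at B3LYP-D3/TZVP in the gas phase (above the separate reactants, each as the data set optimised it on its own) lies 14.0 kcal/mol under the calculated value. On the position of the saddle point: the blind forecast that the transition state would be central does not hold: the saddle point is late. On the carbon-carbon distance: the blind forecast of 2.20 Å for C7-C3 at the transition state is 0.31 Å shorter than the calculated value. On the nitrogen-carbon distance: the forecast of 2.05 Å for N9-C4 is 0.52 Å longer than the calculated value.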